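`C=CC[N+:6](=[CH2:8])[O-:7].O=C[CH:4]=[CH2:5]`

Start with the drawings. Both members use the same nitrone, `C=CC[N+:6](=[CH2:8])[O-:7]`, with an allyl group on N6 and with O7 and the methylene carbon C8 as its reacting ends. The partner has a double bond between C4 and C5, and C5 is a bare methylene end. The one change sits on C4: a formyl group in `[CH2:5]=[CH:4]C=O`, a cyclopropyl group in `[CH2:5]=[CH:4]C1CC1`. C8-C4 forms and O7-C5 forms, closing a ring of five atoms, while C8-N6 and C4-C5 each drop to a single bond. The varied group stands directly on an atom that gains a bond.

The forecaster reasoned that the nitrone would prefer a partner with low-lying orbitals. It expected the conjugated formyl group to supply these through a better-matched pairing of orbitals. The cyclopropyl group was thought to offer weak conjugation only, and its barrier should sit close to that of a plain terminal alkene. The forecaster concluded that the formyl member would have the lower barrier, and it guessed a figure for the gap.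

Energies are given in electronic energy at ωB97M-V/def2-TZVP//B3LYP-D3(BJ)/def2-SVP in the gas phase, unless something else is named, and a barrier is counted from the separated molecules. The blind forecast that the formyl member would have the lower barrier holds: the barrier in electronic energy above the separated molecules at ωB97M-V/def2-TZVP//B3LYP-D3(BJ)/def2-SVP in the gas phase for the cyclopropyl member, 14.3 kcal/mol, is higher than that for the formyl member, 4.0 kcal/mol. For the size of the gap, the blind forecast of 4.0 kcal/mol for the gap by which the formyl member would lie below the other, both barriers taken in electronic energy above the separated molecules at ωB97M-V/def2-TZVP//B3LYP-D3(BJ)/def2-SVP in the gas phase, came out 6.3 kcal/mol too small. In the calculation, the barrier in electronic energy above the separated molecules at ωB97M-V/def2-TZVP//B3LYP-D3(BJ)/def2-SVP in the gas phase of the formyl member lies 10.3 kcal/mol below that of the cyclopropyl member. A second set of energies stands beside these: the barrier in electronic energy above the separated molecules at B3LYP-D3(BJ)/def2-SVP in the gas phase for the formyl member, -1.6 kcal/mol, is lower than that for the cyclopropyl member, 9.1 kcal/mol.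

Now to the transition state of each member. The charges are IAO charges and the bond orders are of Wiberg's kind, in the IAO basis, at B3LYP-D3(BJ)/def2-SVP. The question at each one is how C8-C4, at the carbon that carries the group, stands against O7-C5. At the transition state of the formyl member, C8-C4 is less advanced than O7-C5, and at the transition state of the cyclopropyl member, C8-C4 and O7-C5 are about equally far along. Put as one number for each member, the synchronicity at the transition state of the cyclopropyl member, 0.94, is larger than that at the transition state of the formyl member, 0.75. Across the two forming bonds, the mean share of their change in bond order that the two forming bonds have made at the transition state of the cyclopropyl member, 40%, and that at the transition state of the formyl member, 41%, are about the same, and the transition state is central in both members.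

Next the reacting atoms, beginning at the substituted carbon, where the charge on C4 at the transition state of the formyl member, -0.27 e, is more negative than that at the transition state of the cyclopropyl member, -0.16 e. At the methylene end of that double bond, the charge on C5 at the transition state of the cyclopropyl member, -0.23 e, is more negative than that at the transition state of the formyl member, -0.14 e. On the nitrone side, the charge on C8 at the transition state of the formyl member, -0.16 e, is more positive than that at the transition state of the cyclopropyl member, -0.19 e. The step ends at `C=CC[N:6]1[CH2:8][C@@H:4](C=O)[CH2:5][O:7]1` and `C=CC[N:6]1[CH2:8][C@H:4](C2CC2)[CH2:5][O:7]1`, and the reaction energy in electronic energy between the separate, relaxed molecules of the two sides at ωB97M-V/def2-TZVP//B3LYP-D3(BJ)/def2-SVP in the gas phase for the cyclopropyl member, -33.3 kcal/mol, and that for the formyl member, -32.5 kcal/mol, are about the same. Back at the oxygen of the nitrone, the charge on O7 at the transition state of the formyl member, -0.38 e, is more positive than that at the transition state of the cyclopropyl member, -0.43 e.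

Does the charge on O7 at the transition state go along with the barrier here?

In this pair the lower barrier in electronic energy above the separated molecules at ωB97M-V/def2-TZVP//B3LYP-D3(BJ)/def2-SVP in the gas phase goes with the less negative charge on O7 at the transition state.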